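Which bonds have to be made and broken to read this step from left to right: `CC(C)[n:1]1[n:4][c:7](-c2ccccc2)[o:6][c:2]1=O>>CC(C)[N-:1][N+:4]#[C:7]c1ccccc1.O=[C:2]=[O:6]`?

The step drawn here, read from left to right, is a loss of carbon dioxide from a 1,3,4-oxadiazol-2(3H)-one to a nitrile imine.

Two bonds break, C7-O6 and N1-C2, and no new bond appears between atoms that are apart on the left. What are you looking at on that side? You have a five-membered ring, and you can walk round it as N1, N4, C7, O6 and C2. N1 carries the isopropyl group, C7 carries the phenyl group, and C2 is a carbonyl carbon with its oxygen outside the ring.

Now, what does the small product contain? It is built from C2, O6 and that carbonyl oxygen, and C2-O6 rises to a double bond there. What about the larger product? You now have an open chain of three atoms, with N1 at one end under its isopropyl group and C7 at the other end with its phenyl group. N4 stands between them. C7-N4, the double bond of the ring on the left, is drawn as a triple bond on the right. Where do the formal charges sit? N1 bears the negative one and N4 the positive one, and you will see that neither atom has a formal charge in the ring.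

The geometries are those optimised in the gas phase, and a solvent model enters by single-point energies on them; every barrier here is an electronic energy at B3LYP-D3(BJ)/def2-SVP; each barrier stands above the reactant at its lowest located minimum.

The barrier of this step is 54.3 kcal/mol in the gas phase, 50.0 kcal/mol in a conductor-like polarizable continuum model of acetonitrile; that makes a shift of -4.3 kcal/mol.

Across the 111 steps counted in this class, a median shift of -4.0 kcal/mol is found, and a span of -5.4 kcal/mol to -2.7 kcal/mol for eight of ten; this step, itself counted, lies within that span.

With a further step of the class in view, the class's rule gives that step's barrier in the conductor-like model of acetonitrile as the one in the gas phase less 4.0 kcal/mol; the margin that goes with the estimate is 1.4 kcal/mol, the farthest that the span runs from its median; no error of a continuum model is in that margin, only the spread of the shift.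

Carried out on this step, the rule gives 54.3 kcal/mol less 4.0 kcal/mol, that is 50.3 kcal/mol, beside 50.0 kcal/mol computed in the conductor-like model of acetonitrile, and that leaves 0.3 kcal/mol, inside the margin; without the 4.0 kcal/mol of the rule the gap is 4.3 kcal/mol.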